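I start with the two molecules as drawn. The first is `N#CC[N:4]=[N+:2]=[N-:8]`. It is a chain of three nitrogens, N4, N2 and N8. N4 carries a methylene group, and that methylene bears a cyano group. N2 is drawn with a positive formal charge, N8 with a negative one. N8 is the free end of the chain.

The second molecule is `CC(=O)N[C:5](C)=[CH2:3]`. It has a carbon-carbon double bond, C5-C3. C3 is a plain methylene end. C5 carries a methyl group and the nitrogen of an acetamide group.

Now the product, `CC(=O)N[C@@:5]1(C)[N:4](CC#N)[N:2]=[N:8][CH2:3]1`. I trace it atom by atom. C5 is bonded to N4, N4 to N2, N2 to N8, N8 to C3, and C3 back to C5. So two bonds are new. N4-C5 forms. N8-C3 forms. C5-C3 drops to a single bond. N4-N2 drops to a single bond. C5 now holds four different neighbours and is a stereocentre. At the saddle point the reacting atoms form a ring of five atoms.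

The geometries come from B3LYP-D3(BJ)/def2-SVP: the saddle point and the minima on both sides. The other levels are single points on those geometries.

I need a convention for the energies. Here it is: what follows is electronic energy at B3LYP-D3(BJ)/def2-SVP in the gas phase wherever nothing else is named, with each barrier counted from the separated molecules.

What is open? How high is the barrier? By how much does the number differ once I change the level on the same structures? What does a change of basis set do within one family of level names?

I take the shifts before the barriers, one level at a time. For this saddle point, in electronic energy in the gas phase, the change from B3LYP-D3(BJ)/def2-SVP to PBE0-D3(BJ)/def2-SVP//B3LYP-D3(BJ)/def2-SVP moves the barrier, counted from the separated molecules, by 0.4 kcal/mol, which counts as about the same. Next in line, in electronic energy in the gas phase, the change from B3LYP-D3(BJ)/def2-SVP to ωB97X-D/def2-SVP//B3LYP-D3(BJ)/def2-SVP raises the barrier, counted from the separated molecules, by 4.6 kcal/mol. Then the same name with the other basis set: in electronic energy in the gas phase, the change from B3LYP-D3(BJ)/def2-SVP to ωB97X-D/6-311+G(d,p)//B3LYP-D3(BJ)/def2-SVP raises the barrier, counted from the separated molecules, by 5.9 kcal/mol.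

Now the barriers themselves, in the same order. The geometry's own level yields a barrier of 6.4 kcal/mol in electronic energy above the separated molecules at B3LYP-D3(BJ)/def2-SVP in the gas phase. The next single point has a barrier of 6.8 kcal/mol in electronic energy above the separated molecules at PBE0-D3(BJ)/def2-SVP//B3LYP-D3(BJ)/def2-SVP in the gas phase. After that I write down a barrier of 11.0 kcal/mol in electronic energy above the separated molecules at ωB97X-D/def2-SVP//B3LYP-D3(BJ)/def2-SVP in the gas phase. The remaining entry is a barrier of 12.3 kcal/mol in electronic energy above the separated molecules at ωB97X-D/6-311+G(d,p)//B3LYP-D3(BJ)/def2-SVP in the gas phase.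

The reaction energies get their own pass. How does the product stand against the two separate reactants? The calculation finds a reaction energy of -32.0 kcal/mol in electronic energy between the separate, relaxed molecules of the two sides at B3LYP-D3(BJ)/def2-SVP in the gas phase. The second level comes with a reaction energy of -39.2 kcal/mol in electronic energy between the separate, relaxed molecules of the two sides at PBE0-D3(BJ)/def2-SVP//B3LYP-D3(BJ)/def2-SVP in the gas phase. The third has a reaction energy of -39.2 kcal/mol in electronic energy between the separate, relaxed molecules of the two sides at ωB97X-D/def2-SVP//B3LYP-D3(BJ)/def2-SVP in the gas phase. I close with a reaction energy of -36.3 kcal/mol in electronic energy between the separate, relaxed molecules of the two sides at ωB97X-D/6-311+G(d,p)//B3LYP-D3(BJ)/def2-SVP in the gas phase.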